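What does it cost to put one methyl carbon between a carboxylate oxygen and a bromine? Let us write the step on the board: `[O-:5][C:6]([C@H]1[C@H]2[C@@H]3[C@@H]4[C@@H]([C@H]([C@@H]4C[C@H]3C=C1)CCCCCC)C=C2)=O.[CH3:7][Br:4]>>[C@H]12[C@@H]3[C@H]([C@@H]1CCCCCC)C[C@@H]1[C@@H]3[C@H]([C@H]([C:6]([O:5][CH3:7])=O)C=C1)C=C2.[Br-:4]`. As drawn, the step is an SN2 attack on an alkyl halide by a carboxylate.

Let us read the left side slowly. The substrate is a polycyclic carboxylate, with a hexyl chain on one ring carbon and two carbon-carbon double bonds in its skeleton. C6 is the carboxylate carbon, and the ring carbon that bears it is bonded to one carbon of a double bond. O5 carries the formal negative charge, and the other oxygen on C6 is drawn with a double bond. In the bromomethane, C7 carries three hydrogens and Br4.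

Now the right side. We see the methyl ester and a bromide ion. As drawn, O5-C7 forms and C7-Br4 breaks. The hexyl chain and both double bonds of the skeleton look the same on the two sides.

That leaves us with some open questions. How long are the two bonds at C7 in the transition structure? What are their bond orders? Does C6-O5, drawn single on both sides, show any change? Which partner gives up charge, and which takes it up?

Let us take the lengths. On the bromine side we set two pictures next to each other, C7-Br4 at 1.97 Å at the start of the path and C7-Br4 at 2.38 Å in the transition structure. On the oxygen side the two pictures are O5-C7 at 2.02 Å in the transition state and O5-C7 at 1.45 Å at the end of the path.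

For the bonding itself, we note that GFN2-xTB yielded both the charges and the Wiberg bond orders. For the two bonds at C7 we read O5-C7 with a bond order of 0.32 at the transition state and C7-Br4 with a bond order of 0.57. The carboxylate bond comes out as C6-O5 with a bond order of 1.40. In the calculation, the substrate has given up charge at the transition state, and the bromomethane has taken up charge at the transition state.

We can now return to our opening question, the cost. The geometries and energies come from OrbMol v2, a neural network potential. For the energies, the measure is gas-phase electronic energy, from the partners' complex, if nothing else is said. For this step the computation finds a barrier that comes to 12.7 kcal/mol. The path began from a single initial conformer. The potential was built to copy ωB97M-V with def2-TZVPD.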